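`C[C:8]([CH:6]=[CH2:3])=[CH2:2].N#C/[CH:7]=[CH:9]/Cl`

Question: at this one saddle point, how far and which way is the barrier corrected between two kinds of energy, and what margin belongs to a further step of the class?

The ring of atoms in which the bonds change consists of C2, C8, C6, C3, C9 and C7, six atoms at the saddle point of the reaction `C[C:8]([CH:6]=[CH2:3])=[CH2:2].N#C/[CH:7]=[CH:9]/Cl>>C[C:8]1=[CH:6][CH2:3][C@H:9](Cl)[C@@H:7](C#N)[CH2:2]1`. The step drawn here, read from left to right, is a Diels-Alder reaction.

The diene `[CH2:3]=[CH:6][C:8](=[CH2:2])C` has its double bonds between C2 and C8 and between C3 and C6, and the single bond C6-C8 joins them. C2 and C3 are its two methylene ends, C8 bears a methyl group, and C6 bears one hydrogen. The dienophile `N#C/[CH:7]=[CH:9]/Cl` has its double bond between C7 and C9. C7 bears the cyano group and C9 the chlorine, trans across that bond, and each carbon also bears one hydrogen. With the cyano group as reference group, the saddle point is exo. Two bonds form: C3-C9 forms between a methylene end and the chlorine-bearing carbon, and C2-C7 forms between the other methylene end and the cyano-bearing carbon. C3-C6, C8-C2 and C9-C7 each drop to a single bond, and C6-C8 rises to a double bond. The product `C[C:8]1=[CH:6][CH2:3][C@H:9](Cl)[C@@H:7](C#N)[CH2:2]1` is a new six-membered carbon ring with neighbouring stereocentres at C9 and C7.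

One level throughout, B3LYP-D3(BJ)/def2-SVP, gas phase, geometries and harmonic frequencies included; in this class two molecules meet at the saddle point; each barrier is taken from the separated molecules. Zero-point energy is what a molecule's vibrations keep at absolute zero; a barrier takes in its change from starting point to saddle point. This step's barrier goes from 14.1 kcal/mol in electronic energy to 15.6 kcal/mol with zero-point energy: by +1.5 kcal/mol. 3,922 steps of the class are counted: their median correction is +1.7 kcal/mol, and four of five run from +1.3 kcal/mol to +2.1 kcal/mol; this step's correction lies inside that range. With only the electronic barrier of a further step in hand: add 1.7 kcal/mol, keep 0.4 kcal/mol as margin; at least four of five counted steps lay inside. Checked on this step itself: 15.8 kcal/mol from the rule, 15.6 kcal/mol from the calculation, a distance of 0.2 kcal/mol, inside the margin.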